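How does this sulfoxide come apart, bond by bond, and how high is the barrier on the way?

Good question. Let us walk along the path together and begin at the reactant end, with the molecule exactly as drawn: `COc1ccccc1[CH2:1][CH2:8][S@@:7](C)=[O:9]`. Take the labels slowly; every bond below is called by them. Read the structure from the left. A methoxy group sits on a benzene ring, and on the neighbouring ring carbon stands C1. C1 carries H1 and is bonded to C8, and C8 is bonded to S7. S7 holds a methyl group and O9. The two carbons C1 and C8 are the chain that links the ring to the sulfur.

Now set that beside the change as a whole: `COc1ccccc1[CH2:1][CH2:8][S@@:7](C)=[O:9]>>COc1ccccc1[CH:1]=[CH2:8].C[S:7][OH:9]`.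

As drawn, from left to right, this step is a sulfoxide syn elimination.

Compare the two sides atom by atom. H1-C1 breaks and H1-O9 forms, and C8-S7 breaks in the same step. These three are the bonds we follow. C1-C8 rises to a double bond, which gives `[CH2:8]=[CH:1]c1ccccc1OC`, and S7-O9 drops to a single bond. The benzene ring and the methoxy group appear unchanged on the right. S7 keeps its methyl group and O9, and the former H1 sits on O9 in `CSO`. One molecule goes in and two come out.

You need two conventions for the walk. The level is B3LYP-D3(BJ)/def2-SVP in the gas phase and the energies are given in electronic energy, unless something else is named; a barrier is counted from the minimum at the reactant end of the path. By bond order is meant the Wiberg bond order in the IAO basis.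

Keep your eye on H1 and O9, and on C8-S7: at 4% of the stretch of the path in which the bonds change the electronic energy at B3LYP-D3(BJ)/def2-SVP in the gas phase is 6.1 kcal/mol above the minimum at the reactant end of the path, with H1-O9 at 1.94 Å (bond order 0.06), H1-C1 at 1.11 Å (0.86), C8-S7 at 1.99 Å (0.79).

Where on the path does the transition state lie? The transition state comes at 45% of the stretch of the path in which the bonds change. How high does it stand? The calculation finds a barrier in electronic energy above the minimum at the reactant end of the path at B3LYP-D3(BJ)/def2-SVP in the gas phase that comes to 22.3 kcal/mol. Right beside it stands a barrier in electronic energy above the minimum at the reactant end of the path at ωB97M-V/def2-TZVP//B3LYP-D3(BJ)/def2-SVP in the gas phase that comes to 33.2 kcal/mol.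

At H1, which of its two bonds has come further by the transition state? H1-C1 and H1-O9 are about equally far along at the transition state. And how far have the changing bonds come there as a group? The three forming and breaking bonds have made 49% of their change in bond order at the transition state, on average: by that measure (under 40% early, over 60% late) it is central; where it lies on the way, in per cent of the stretch, is another measure. On the whole route, the path runs in one stage.

Now look once more at H1, at O9 and at C8-S7: at 77% of the stretch of the path in which the bonds change the electronic energy at B3LYP-D3(BJ)/def2-SVP in the gas phase is 9.3 kcal/mol above the minimum at the reactant end of the path, with H1-O9 at 0.99 Å (bond order 0.77), H1-C1 at 1.84 Å (0.08), C8-S7 at 2.60 Å (0.15).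

At 77% of that stretch the path is not yet at its end: the energy there lies 13.1 kcal/mol above the minimum at the product end of the path. The calculation gives a reaction energy of -3.8 kcal/mol in electronic energy between the minima at the two ends of the path at B3LYP-D3(BJ)/def2-SVP in the gas phase. A basis as small as def2-SVP describes oxidised sulfur poorly. B3LYP-D3(BJ)/def2-SVP puts this step's reaction energy too low: on the same geometries ωB97M-V/def2-TZVP gives +6.9 kcal/mol. In electronic energy the step is therefore uphill, not downhill.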